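Which bonds have to be made and which broken in `C[C@@H:8]1[S:9][CH:3]=[C:7]1c1ccc([N+](=O)[O-])cc1>>C/[CH:8]=[C:7](\c1ccc([N+](=O)[O-])cc1)[CH:3]=[S:9]`? S9-C8 breaks, and no new bond forms between atoms that were apart. Now put the two drawings side by side. S9-C3 rises to a double bond, C7-C8 rises to a double bond, and C3-C7 drops to a single bond. Look at the groups too: C8 carries the methyl group, C7 carries the nitrophenyl group, and C3 carries a hydrogen. The reactant is a four-membered ring with one sulfur atom in it. In the product you read an open chain: C8 doubly bonded to C7, C7 singly bonded to C3, C3 doubly bonded to S9.

The step drawn here, read from left to right, is a four-electron ring opening of a 2H-thiete.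

So what do you want to know? How high is the saddle point on this path, and how far does that number differ from level to level? The saddle point and the minima on both sides were optimised at B3LYP-D3(BJ)/def2-SVP, and every other level here is a single point on those geometries. Here the level is B3LYP-D3(BJ)/def2-SVP in the gas phase, energies are told in electronic energy and a barrier is measured from the reactant at its lowest located minimum, save where something else is named.

Start with the level of the geometry itself, where the calculation finds a barrier that comes to 22.6 kcal/mol in electronic energy above the reactant at its lowest located minimum at B3LYP-D3(BJ)/def2-SVP in the gas phase. Now take another functional on the same basis set, and you have a barrier that comes to 26.5 kcal/mol in electronic energy above the reactant at its lowest located minimum at PBE0-D3(BJ)/def2-SVP//B3LYP-D3(BJ)/def2-SVP in the gas phase. A third functional on that basis set gives a barrier that comes to 28.0 kcal/mol in electronic energy above the reactant at its lowest located minimum at ωB97X-D/def2-SVP//B3LYP-D3(BJ)/def2-SVP in the gas phase. Keep this third functional, change the basis set, and you read a barrier that comes to 27.5 kcal/mol in electronic energy above the reactant at its lowest located minimum at ωB97X-D/6-311+G(d,p)//B3LYP-D3(BJ)/def2-SVP in the gas phase.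

What about the other end of the path, the open chain against the ring? Take the levels in the same order. The level of the geometry has a -3.1 kcal/mol reaction energy in electronic energy between the reactant and the product, each at its lowest located minimum at B3LYP-D3(BJ)/def2-SVP in the gas phase. The second functional brings a 1.7 kcal/mol reaction energy in electronic energy between the reactant and the product, each at its lowest located minimum at PBE0-D3(BJ)/def2-SVP//B3LYP-D3(BJ)/def2-SVP in the gas phase. With the third functional you find a 0.1 kcal/mol reaction energy in electronic energy between the reactant and the product, each at its lowest located minimum at ωB97X-D/def2-SVP//B3LYP-D3(BJ)/def2-SVP in the gas phase. The other basis set brings a -0.5 kcal/mol reaction energy in electronic energy between the reactant and the product, each at its lowest located minimum at ωB97X-D/6-311+G(d,p)//B3LYP-D3(BJ)/def2-SVP in the gas phase.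

Back to the saddle point. Which way does each barrier differ from the one at the geometry's own level, and by how much? Begin with the second functional: in electronic energy in the gas phase, the change from B3LYP-D3(BJ)/def2-SVP to PBE0-D3(BJ)/def2-SVP//B3LYP-D3(BJ)/def2-SVP raises the barrier, counted from the reactant at its lowest located minimum, by 3.9 kcal/mol. For the third functional, in electronic energy in the gas phase, the change from B3LYP-D3(BJ)/def2-SVP to ωB97X-D/def2-SVP//B3LYP-D3(BJ)/def2-SVP raises the barrier, counted from the reactant at its lowest located minimum, by 5.4 kcal/mol. And for the other basis set, in electronic energy in the gas phase, the change from B3LYP-D3(BJ)/def2-SVP to ωB97X-D/6-311+G(d,p)//B3LYP-D3(BJ)/def2-SVP raises the barrier, counted from the reactant at its lowest located minimum, by 4.9 kcal/mol.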